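In `c1cc([C:2]#[C:9][CH2:4][B:3]2OCCO2)co1.C[CH:7]=[O:1]>>C[C@H:7]([C:2](c1ccoc1)=[C:9]=[CH2:4])[O:1][B:3]1OCCO1`, C2-C7 and B3-O1 have to be made and C4-B3 has to be broken. As drawn, from left to right, this step is a propargylboration of an aldehyde, in which the far end of the triple bond takes the carbonyl carbon over a ring of six. The molecule on the left, `[C:9](#[C:2]c1ccoc1)[CH2:4][B:3]1OCCO1`, is a boronic ester of ethylene glycol, with the boron atom B3 held by two oxygens in a ring of five. Its methylene carbon C4 is bonded to B3 and to the alkyne carbon C9. The other alkyne carbon, C2, carries a furan ring, attached through a ring carbon that is not bonded to the ring oxygen. Its partner, `C[CH:7]=[O:1]`, is acetaldehyde, with C7 as the carbonyl carbon and O1 as the carbonyl oxygen. The product, `[CH2:4]=[C:9]=[C:2](c1ccoc1)[C@@H:7](C)[O:1][B:3]1OCCO1`, is an allene that is also a borate ester. C2-C7 forms between the furan-bearing alkyne carbon and the carbonyl carbon. B3-O1 forms between the boron atom and the carbonyl oxygen, and C4-B3 is lost. C2-C9 drops to a double bond, C9-C4 rises to a double bond, and O1-C7 drops to a single bond. In the product, C9 is the middle carbon of the allene and C4 is its terminal methylene. C7 is a stereocentre in the product, drawn with one configuration, and the aldehyde has no stereocentre. B3 is bonded to three oxygens in the product, whereas in the boronic ester it is bonded to two oxygens and C4. The level is B3LYP-D3(BJ)/def2-SVP in the gas phase, for geometries and harmonic frequencies too; both reaction energies are taken between the separate, relaxed molecules of the two sides, the reactant side's energy being taken off the product side's; in this class two molecules become one; 298.15 K, every species an ideal gas at 1 atm; the entropy term means minus the temperature times the entropy of the product side less that of the reactant side, so lost entropy shows as a plus. In electronic energy the reaction energy is -43.7 kcal/mol, in free energy -25.2 kcal/mol: this step's correction comes to +18.5 kcal/mol. Two molecules end as one, so free motion has turned into vibration: the entropy term alone comes to +15.9 kcal/mol; what is left of the correction, +2.6 kcal/mol, is zero-point energy and thermal enthalpy. Leaving the class aside and counting all 30,148 computed steps in which two molecules become one, none larger than 28 non-hydrogen atoms, the middle one of the corrections is +18.1 kcal/mol; four in five stay between +16.0 kcal/mol and +19.8 kcal/mol; without a class to go by, the rule by the count of molecules gives the estimate: the electronic reaction energy plus 18.1 kcal/mol, with a margin of 2.1 kcal/mol. That margin comes from the classes counted, most of them cycloadditions, and does not hold for every class: many steps that join two molecules add only about 15 kcal/mol. Taken by itself, this class has 48 counted steps with a median correction of +16.4 kcal/mol, and +14.9 kcal/mol to +17.6 kcal/mol holds four in five; the step told here stands over that range. For a further step of the class: add 16.4 kcal/mol to its electronic reaction energy to obtain the one in free energy; margin 1.5 kcal/mol, that range's farthest reach from its median, which covers at least four in five of the counted steps; the two margins come from how far the corrections scatter; the error of the level itself is in neither. The rule by the count of molecules, worked on this step, gives -25.6 kcal/mol where the calculation has -25.2 kcal/mol: 0.4 kcal/mol apart, inside that rule's margin of 2.1 kcal/mol. The class's rule yields -43.7 kcal/mol plus 16.4 kcal/mol, that is -27.3 kcal/mol, and leaves 2.1 kcal/mol to the computed -25.2 kcal/mol: outside the class's margin of 1.5 kcal/mol; the nearer estimate is the one by the count of molecules.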